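I start with the drawing: `C/[C:9](=[N:2]\c1ccccc1)[N-:1][N+:8]#[C:6]c1cccnc1>>C[c:9]1[n:2](-c2ccccc2)[c:6](-c2cccnc2)[n:8][n:1]1`. C6 carries a pyridine ring and N2 carries a phenyl ring. C9 carries a methyl group. In the reactant, C9 is double-bonded to N2 and singly bonded to N1. N1 holds the formal negative charge and N8 the formal positive charge. N8 is triple-bonded to C6. The open chain runs C6, N8, N1, C9, N2, so joining its two ends closes a ring.

As drawn, from left to right, this step is a ring closure of an N-imidoyl nitrile imine to a 4H-1,2,4-triazole.

The product holds a five-membered ring. One bond forms as drawn: C6-N2 closes the ring. I fix my questions now. How close are C6 and N2 at the transition state? How much of the new bond exists there? What has happened by then to N1-C9, C9-N2 and C6-N8? And what do the charges on the two ends of the new bond do?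

I take the distance. The optimised saddle point has a C6-N2 distance of 2.49 Å at the transition state. The finished ring bond stands at a C6-N2 distance of 1.39 Å at the product end of the path.

Now the bond orders. The bond orders are of Wiberg's kind, in the IAO basis and the charges are IAO charges, at B3LYP-D3(BJ)/def2-SVP. For the new bond I find C6-N2 with a bond order of 0.16 at the transition state, and C6-N2 has covered 10% of the way to its product bond order. Around the chain I note N1-C9 with a bond order of 1.17, C9-N2 with a bond order of 1.65 and C6-N8 with a bond order of 2.21. I place the saddle point on the path: this is an early transition state.

Next, the charges, one atom at a time. The reactant has a charge of -0.35 e on N2 at the reactant end of the path, and the saddle point has a charge of -0.34 e on N2 at the transition state. For the other end, the reactant has a charge of 0.09 e on C6 at the reactant end of the path, and the saddle point has a charge of 0.15 e on C6 at the transition state.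

How high is the climb? Unless something else is named, barriers are counted from the minimum at the reactant end of the path and given in free energy (harmonic, 1 M), in the gas phase, at ωB97M-V/def2-TZVP//B3LYP-D3(BJ)/def2-SVP. For this ring closure I get a 4.2 kcal/mol barrier at ωB97M-V/def2-TZVP//B3LYP-D3(BJ)/def2-SVP in the gas phase, in free energy (harmonic, 1 M), above the minimum at the reactant end of the path.

Where does the step end? The calculation closes it with a -55.4 kcal/mol reaction energy at ωB97M-V/def2-TZVP//B3LYP-D3(BJ)/def2-SVP in the gas phase, in free energy (harmonic, 1 M), between the minima at the two ends of the path.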